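The forecaster began from the drawing alone: `CCOC(=O)/[CH:9]=[CH:6]/[CH2:4][S:8][C:7]#[N:1]>>CCOC(=O)[C@H:9]([CH:6]=[CH2:4])[N:1]=[C:7]=[S:8]`. It reasoned that N1, C7, S8, C4, C6 and C9 would make up one cyclic array. The step drawn here, read from left to right, is a [3,3]-sigmatropic rearrangement of an allylic cyanate or thiocyanate to an isocyanate or isothiocyanate. As drawn, S8 is bonded to the cyano carbon C7 and to the methylene end C4 in the reactant, and the ester group stands on C9. In the product N1 is bonded to C9, and C4 is the terminal carbon of a vinyl group.

The forecaster reasoned that the ester group would matter first for the height of the barrier. It thought that the conjugation of that group with the double bond C6-C9 would steady the reactant. That conjugation would have to be given up as C9 became tetrahedral. The forecaster concluded that the barrier should stand somewhat above that of a plain allylic thiocyanate.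

For the transition state, the forecaster pictured the sulfur-carbon bond as long and soft, so S8-C4 should be stretched well beyond its normal length. It also reasoned that the ester group would make C9 electron-poor and that the nitrogen would reach that carbon readily, but it was mistaken in its premise, since a conjugated ester makes the far carbon, C6, the electrophilic one. It expected the small, hard nitrogen to keep N1-C9 the shorter of the two bonds. The forecaster judged that the isothiocyanate product should be favoured and that conjugation would favour the reactant. It concluded that the saddle point would be central, neither clearly early nor late.

The calculation takes up these questions one at a time. For the energies, here the level is ωB97M-V/def2-TZVP//B3LYP-D3(BJ)/def2-SVP in the gas phase, energies are told in electronic energy and a barrier is measured from the minimum at the reactant end of the path, save where something else is named. The climb comes out as a 29.0 kcal/mol barrier above the minimum at the reactant end of the path, in electronic energy at ωB97M-V/def2-TZVP//B3LYP-D3(BJ)/def2-SVP in the gas phase. The blind forecast of 28.0 kcal/mol for the barrier in electronic energy above the minimum at the reactant end of the path at ωB97M-V/def2-TZVP//B3LYP-D3(BJ)/def2-SVP in the gas phase came out 1.0 kcal/mol too low, which counts as a hit. The balance of the whole step is a reaction energy that comes to 0.8 kcal/mol between the minima at the two ends of the path, in electronic energy at ωB97M-V/def2-TZVP//B3LYP-D3(BJ)/def2-SVP in the gas phase.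

The geometry comes next. The reacting atoms form a ring of six atoms at the transition state. The non-reacting carbonyl group on C9 stands s-cis, with its oxygen on the same side of its bond to C9 as the double bond C6-C9. The breaking bond starts as S8-C4 measuring 1.87 Å at the reactant end of the path. The optimised saddle point has S8-C4 measuring 2.69 Å at the transition state. The forecast of 2.40 Å for S8-C4 came out 0.29 Å too short. The forming bond appears there as N1-C9 measuring 2.10 Å. For that bond, the forecast of 2.20 Å for N1-C9 came out 0.10 Å too long, which counts as a hit. The path ends with N1-C9 measuring 1.43 Å at the product end of the path.

The electronic side of the same structure needs a definition: by bond order is meant the Wiberg bond order in the IAO basis, by charge the IAO charge, at B3LYP-D3(BJ)/def2-SVP. The bonds that form and break appear as N1-C9 with a bond order of 0.33 at the transition state and S8-C4 with a bond order of 0.27. In the drawing, C7-S8 rises to a double bond and C4-C6 rises to a double bond as well, while C6-C9 drops to a single bond and N1-C7 goes from triple to double. The saddle point holds C7-S8 with a bond order of 1.57 and C4-C6 with a bond order of 1.59. Beside them stand N1-C7 with a bond order of 2.35 and C6-C9 with a bond order of 1.36. Sulfur goes from a charge of 0.24 e on S8 at the reactant end of the path to a charge of 0.01 e on S8 at the transition state. The methylene end goes from a charge of -0.30 e on C4 at the reactant end of the path to a charge of -0.21 e on C4 at the transition state.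

That leaves the progress of the two bonds. N1-C9 has made 33% of its change in bond order, while S8-C4 has made 72% of its change in bond order. S8-C4 is further along than N1-C9 at the transition state, and along the path S8-C4 changes before N1-C9. Along the path the bonds change in one stage, with a synchronicity of 0.63 at the transition state. The two forming and breaking bonds have made 52% of their change in bond order on average at the transition state. On the position of the saddle point, the blind forecast that the transition state would be central holds: the saddle point is central.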